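The forecaster reasoned with the structures, the bonds that change, the level and the medium in view and with no number of the calculation at hand. The step as drawn is `CC[C:9](C)=[N+:5]=[N-:1].c1cc([C:4]#[CH:2])ccn1>>CC[C@:9]1(C)[N:5]=[N:1][C:4](c2ccncc2)=[CH:2]1`. The step drawn here, read from left to right, is a 1,3-dipolar cycloaddition of a diazo compound to an alkyne. Partner A is `CC[C:9](C)=[N+:5]=[N-:1]`, which bears N1, N5 and C9, and partner B is `[CH:2]#[C:4]c1ccncc1`, which bears C2 and C4. The diazo carbon C9 carries a methyl group and an ethyl group and is joined to N5, and N5 is joined to the terminal nitrogen N1. The alkyne has a hydrogen on C2 and a pyridine ring on C4. Two bonds form, C9-C2 and N1-C4, and a ring of five atoms closes through C9, N5, N1, C4 and C2. C9-N5 drops to a single bond, and C2-C4 drops to a double bond. The pyridine ring stays outside the new ring, attached at C4.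

The forecaster reasoned that C9 should be the nucleophilic end of the diazo compound. It reasoned that C2 should be the most electrophilic site of the alkyne. The forecaster expected C9-C2 to be the shorter and more advanced forming bond at the transition state. The forecaster expected C4 to delocalize the developing charge. The forecaster expected a separate length for each forming bond from that difference in advance. The forecaster argued that the two alkyl groups on C9 should raise the occupied orbital of the diazo compound. It argued that the pyridine ring should lower the vacant orbital of the alkyne. It expected the new quaternary centre at C9 to cost energy and the linear alkyne to resist bending. The forecaster concluded that these gains and costs should balance at a single figure for the barrier above the complex of the two partners. Both new bonds should remain long at the transition state of a strongly exothermic ring closure, so the forecaster expected an early transition state.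

The calculation locates a saddle point with a single imaginary frequency of 397i cm-1, and the path has a single stage. At that saddle point the reacting atoms form a ring of five atoms. Of the stretching of the two forming bonds in the imaginary mode, C9-C2 makes up 70%, and of the stretching of the two forming bonds in the imaginary mode, N1-C4 makes up 30%. What are the lengths of the forming bonds? The product closes its ring with a C9-C2 distance of 1.50 Å at the product end of the path and an N1-C4 distance of 1.44 Å. Working back to the saddle point, the optimised structure has a C9-C2 distance of 2.17 Å at the transition state, and the forecast of 2.25 Å for C9-C2 was 0.08 Å too long, which counts as a hit. The other forming bond comes in as an N1-C4 distance of 2.54 Å, and the forecast of 2.55 Å for N1-C4 was 0.01 Å too long, which counts as a hit.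

By bond order is meant the Wiberg bond order in the IAO basis, by charge the IAO charge, at B3LYP-D3(BJ)/def2-SVP. How far have the forming bonds come at the saddle point? The bond order of N1-C4 at the transition state, 0.17, is smaller than that of C9-C2, 0.32. The bonds already present in the partners stand at a bond order of 1.27 for C9-N5 at the transition state, a bond order of 2.52 for C2-C4 and a bond order of 2.32 for N5-N1. C9-C2 has covered 31% of the way to its product bond order, and N1-C4 has covered 16% of the way to its product bond order. On average the two forming bonds stand at 23% of their change in bond order. The blind forecast that the transition state would be early holds: this is an early transition state.

Electron flow between the partners is the next question. Partner A has given up 0.19 e of charge at the transition state, and partner B has taken up 0.19 e of charge at the transition state. The frontier orbitals of the partners offer two gaps. The gap from the HOMO of partner A to the LUMO of partner B at B3LYP-D3(BJ)/def2-SVP, 3.7 eV, is smaller than the gap from the HOMO of partner B to the LUMO of partner A at B3LYP-D3(BJ)/def2-SVP, 6.1 eV.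

The energy of the step remains. Unless the sentence names something else, read every energy as electronic energy at ωB97M-V/def2-TZVP on geometries from B3LYP-D3(BJ)/def2-SVP in the gas phase and every barrier as measured from the complex of the two partners. Between the two ends of the path the calculation places a reaction energy that comes to -55.8 kcal/mol in electronic energy between the minima at the two ends of the path at ωB97M-V/def2-TZVP//B3LYP-D3(BJ)/def2-SVP in the gas phase. Bending the partners into their saddle-point shapes has a price. The electronic distortion energy of partner A at B3LYP-D3(BJ)/def2-SVP in the gas phase, 12.3 kcal/mol, is larger than that of partner B, 7.4 kcal/mol. Set against that stands an electronic interaction energy of -13.8 kcal/mol between the two distorted partners at the transition state at B3LYP-D3(BJ)/def2-SVP in the gas phase. Counted from the separated molecules, the result is a 5.9 kcal/mol barrier in electronic energy above the separated molecules at B3LYP-D3(BJ)/def2-SVP in the gas phase. Counted from the complex, the same treatment gives a 13.9 kcal/mol barrier in electronic energy above the complex of the two partners at B3LYP-D3(BJ)/def2-SVP in the gas phase. One caution: in a basis of this size each partner borrows the other's basis functions once the two are close, which lowers the complex and the transition state by a few kcal/mol against the separated molecules (basis-set superposition). Going from the gas phase to the SMD (solvation model based on density) continuum model of acetonitrile at B3LYP-D3(BJ)/def2-SVP, in electronic energy, moves the barrier, counted from the separated molecules, by 0.9 kcal/mol: the two values count as about the same. Going from the gas phase to the SMD (solvation model based on density) continuum model of toluene at B3LYP-D3(BJ)/def2-SVP, in electronic energy, moves the barrier, counted from the separated molecules, by 0.0 kcal/mol: the two values count as about the same. On the same structures, a change of basis set brings a 14.3 kcal/mol barrier in electronic energy above the complex of the two partners at B3LYP-D3(BJ)/def2-TZVP//B3LYP-D3(BJ)/def2-SVP in the gas phase. A change of functional brings a 17.3 kcal/mol barrier in electronic energy above the complex of the two partners at ωB97X-D/def2-TZVP//B3LYP-D3(BJ)/def2-SVP in the gas phase. The series closes with a 15.3 kcal/mol barrier in electronic energy above the complex of the two partners at ωB97M-V/def2-TZVP//B3LYP-D3(BJ)/def2-SVP in the gas phase, and the blind forecast of 15.0 kcal/mol for the barrier in electronic energy above the complex of the two partners at ωB97M-V/def2-TZVP//B3LYP-D3(BJ)/def2-SVP in the gas phase was 0.3 kcal/mol too low, which counts as a hit.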